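How high is the barrier that this cyclohexane ring must cross on leaving its chair? The drawing sets the scene: `[NH2:5][C@H:7]1[CH2:3][CH2:1][C@H:4]([CH2:2][CH2:6]1)[n:8]1[c:9]2c(c(Oc3cc(C(F)(F)F)ccn3)n1)c(ncn2)N`. The ring C4-C2-C6-C7-C3-C1 is the moving part, and it closes through the bond between C1 and C4. Ring atom C4 carries N8 of a fused bicyclic heteroaromatic system, and ring atom C7 carries the amino nitrogen N5. The fused system holds its own amino group and, through an oxygen bridge, a pyridine ring with a trifluoromethyl group. No bond forms or breaks: this is a cyclohexane ring passing out of its chair. In the ring, C4 and C7 stand opposite each other, with both substituents drawn on the same face. A neural network potential named OrbMol v2 gave both geometries and energies.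

The forecaster judged the starting chair the poorer arrangement of the ring, with the large fused pyrazolopyrimidine held axial through N8 on C4 and the small amino group N5 equatorial on C7. That large group pressed on the axial hydrogens at C3 and C6, and its flat bicycle could ease the contact only in part by turning edge-on. Taking the bare cyclohexane ring as a reference, the forecaster reasoned that leaving a strained start released some of that strain. Substituents on the same face across the ring could reach a twist-boat in which both sat roughly pseudo-equatorial, which removed the axial contacts and left the amine comfortable. The end-minus-start energy was therefore placed under the value for the bare ring. The barrier was thought to fall by less, as the axial group had only partly swung outward at the half-chair and eclipsing around C4 involved the large substituent. A weak contact from the amine to the heterocycle was dismissed, the distance across the ring being long.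

The zero is the starting form, in gas-phase electronic energy. The path crosses a saddle point 9.2 kcal/mol above the start. The path began from one starting conformer. The guess of 9.5 kcal/mol for the barrier was 0.3 kcal/mol too high. The two minima are a chair and a boat-like form. The chair is the one in which N8 on C4 is axial and N5 on C7 is equatorial. The second minimum sits 4.5 kcal/mol above the first. The guess for end minus start, 4.0 kcal/mol, lay 0.5 kcal/mol too low. The same saddle point stands at 4.7 kcal/mol for the reverse step. At the saddle point the total pucker of the ring comes to 0.56 Å; it is 0.54 Å in the chair and 0.72 Å in the boat-like form. The group joined through N8-C4 turns as well. The potential aims to copy ωB97M-V/def2-TZVPD. A chair with an axial group need not be the lower of the ring's two chairs. The step stops before the other chair, which was not calculated.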